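`CC(=O)O[CH2:7][CH2:1][S@:5](C)=[O:3]`

H7-O3 forms, H7-C7 breaks and C1-S5 breaks in the reaction as drawn: `CC(=O)O[CH2:7][CH2:1][S@:5](C)=[O:3]>>CC(=O)O[CH:7]=[CH2:1].C[S:5][OH:3]`. The step drawn here, read from left to right, is a sulfoxide syn elimination. The left side holds one molecule, `CC(=O)O[CH2:7][CH2:1][S@:5](C)=[O:3]`, an acetate ester whose alkoxy part is a two-carbon chain ending in a methyl sulfoxide. The right side holds two molecules: vinyl acetate, `[CH2:1]=[CH:7]OC(C)=O`, and methanesulfenic acid, `C[S:5][OH:3]`. On the left, H7 stands on C7, the carbon that bears the ester oxygen; on the right, it stands on O3, the sulfoxide oxygen of the reactant and the hydroxyl oxygen of the acid. C1 is the carbon that bears S5 on the left. On the right, C7-C1 rises to a double bond, the vinyl unit of the product ester. The sulfur-oxygen bond is drawn double on the left and single on the right. S5 is drawn as a stereocentre in the reactant and carries no stereo mark in the acid. Everything here is at B3LYP-D3(BJ)/def2-SVP in the gas phase, the geometries and harmonic frequencies too; the class is one in which one molecule becomes two; each reaction energy is the difference between the separate, relaxed molecules of the two sides: what the product side has, less what the reactant side has; free energies are for ideal gases at 298.15 K, each species at 1 atm. The electronic reaction energy of this step, 11.1 kcal/mol, becomes -5.3 kcal/mol in free energy: the correction amounts to -16.4 kcal/mol. The entropy term alone comes to -14.1 kcal/mol: two molecules move and turn freely where one did, and what was vibration is now free motion; beside the entropy term stands -2.3 kcal/mol of zero-point energy and thermal enthalpy. For the 8,144 computed steps of whatever class in which one molecule becomes two, the largest with 24 non-hydrogen atoms, the median of the corrections is -15.1 kcal/mol and four in five fall between -17.1 kcal/mol and -13.3 kcal/mol; without a class to go by, the estimate is the electronic reaction energy less 15.1 kcal/mol, give or take 2.0 kcal/mol. That margin comes from the steps counted, most of which lose a small molecule, and does not hold for every class: many steps that split a molecule take off about 18 kcal/mol. For the 93 steps counted in this class alone the correction has a median of -15.5 kcal/mol and spans -17.1 kcal/mol to -14.4 kcal/mol in four cases of five; the step told here stands inside that range. The finer rule puts the reaction energy in free energy of a further step of the class at its electronic reaction energy less 15.5 kcal/mol, margin 1.6 kcal/mol, as far as that range reaches from the median; both margins are on the correction between the two kinds of energy, neither on the level's own error. For this step the coarser estimate is -4.0 kcal/mol, the computed value -5.3 kcal/mol: 1.3 kcal/mol away, inside the coarser rule's margin of 2.0 kcal/mol. By the class's median, 11.1 kcal/mol less 15.5 kcal/mol, the estimate for this step is -4.4 kcal/mol: a gap of 0.9 kcal/mol to the computed -5.3 kcal/mol, inside the class's margin of 1.6 kcal/mol; on this step the class's rule is the closer of the two.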